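I read the drawing first: `COC(=O)[C@H]1C[N:7]([Si:8](C)(C)C)[C:9]1=[O:2]>>COC(=O)[C@H]1C[N:7]=[C:9]1[O:2][Si:8](C)(C)C`. N7 carries a trimethylsilyl group and sits in a four-membered ring. C9 is the ring carbonyl carbon, bonded to N7 and double-bonded to O2. The ester group stands on the ring carbon next to C9. On the right, Si8 sits on O2. Si8-O2 forms and Si8-N7 breaks. N7-C9 rises to a double bond and C9-O2 drops to a single bond.

The step drawn here, read from left to right, is a 1,3-shift of a silyl group from nitrogen to oxygen.

I start with what a forecaster would say from these structures. The forecaster pictured silicon partially bonded to both N7 and O2 at the saddle point. It reasoned that the short hop between two atoms on C9 would keep the barrier in check. It also reasoned that the small ring angle at C9 would open the N7-C9-O2 angle and leave silicon a wider gap to bridge. It expected a barrier above that of an open-chain amide shift. For the end point, the forecaster thought the silicon-oxygen bond gained would roughly offset the carbonyl lost and the silicon-nitrogen bond broken. It reasoned that the poor amide conjugation of the lactam would favour leaving it. It expected the double bond inside the small ring to bring a cost. The forecaster concluded that these effects would nearly cancel and leave the product slightly above the reactant.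

Now I need numbers. The level is ωB97M-V/def2-TZVP//B3LYP-D3(BJ)/def2-SVP in the gas phase and the energies are given in electronic energy, unless something else is named; a barrier is counted from the reactant at its lowest located minimum.

How high is the climb? The calculation finds a barrier in electronic energy above the reactant at its lowest located minimum at ωB97M-V/def2-TZVP//B3LYP-D3(BJ)/def2-SVP in the gas phase that comes to 36.5 kcal/mol.

The blind forecast of 31.0 kcal/mol for the barrier in electronic energy above the reactant at its lowest located minimum at ωB97M-V/def2-TZVP//B3LYP-D3(BJ)/def2-SVP in the gas phase lies 5.5 kcal/mol under the calculated value.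

I go through the kinds of energy next. With zero-point energy I have a barrier in electronic energy with zero-point energy above the reactant at its lowest located minimum at ωB97M-V/def2-TZVP//B3LYP-D3(BJ)/def2-SVP in the gas phase that comes to 36.1 kcal/mol. Enthalpy comes next, as a barrier in enthalpy above the reactant at its lowest located minimum at ωB97M-V/def2-TZVP//B3LYP-D3(BJ)/def2-SVP in the gas phase that comes to 35.6 kcal/mol.

The free energy of activation is the gap in free energy between the transition state and the reactant, the term that enters the rate of the step.

Harmonic modes give a barrier in free energy (harmonic, 1 atm) above the reactant at its lowest located minimum at ωB97M-V/def2-TZVP//B3LYP-D3(BJ)/def2-SVP in the gas phase that comes to 37.7 kcal/mol. Changing the standard state, I read a barrier in free energy (harmonic, 1 M) above the reactant at its lowest located minimum at ωB97M-V/def2-TZVP//B3LYP-D3(BJ)/def2-SVP in the gas phase that comes to 37.7 kcal/mol. Treating the low modes after Grimme, I get a barrier in free energy (low modes after Grimme, 1 atm) above the reactant at its lowest located minimum at ωB97M-V/def2-TZVP//B3LYP-D3(BJ)/def2-SVP in the gas phase that comes to 37.1 kcal/mol. With both changes I arrive at a barrier in free energy (low modes after Grimme, 1 M) above the reactant at its lowest located minimum at ωB97M-V/def2-TZVP//B3LYP-D3(BJ)/def2-SVP in the gas phase that comes to 37.1 kcal/mol.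

Now I keep the geometries and change the level. On the geometries optimised at B3LYP-D3(BJ)/def2-SVP, the saddle point's and those of the minima on both sides, the barrier in electronic energy above the reactant at its lowest located minimum in the gas phase comes to 40.1 kcal/mol at B3LYP-D3(BJ)/def2-SVP, 38.4 kcal/mol at B3LYP/6-31G(d), 38.2 kcal/mol at M06-2X/def2-TZVP, 40.6 kcal/mol at ωB97X-D/def2-SVP and 36.5 kcal/mol at ωB97M-V/def2-TZVP. I take each against the geometry's own level. Going from B3LYP-D3(BJ)/def2-SVP to B3LYP/6-31G(d)//B3LYP-D3(BJ)/def2-SVP, in electronic energy in the gas phase, lowers the barrier, counted from the reactant at its lowest located minimum, by 1.7 kcal/mol. Next, going from B3LYP-D3(BJ)/def2-SVP to M06-2X/def2-TZVP//B3LYP-D3(BJ)/def2-SVP, in electronic energy in the gas phase, lowers the barrier, counted from the reactant at its lowest located minimum, by 2.0 kcal/mol. Then, going from B3LYP-D3(BJ)/def2-SVP to ωB97X-D/def2-SVP//B3LYP-D3(BJ)/def2-SVP, in electronic energy in the gas phase, moves the barrier, counted from the reactant at its lowest located minimum, by 0.5 kcal/mol, which counts as about the same.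

Where does the step lead? The path ends with a 13.3 kcal/mol reaction energy in electronic energy between the minima at the two ends of the path at B3LYP-D3(BJ)/def2-SVP in the gas phase. I note a 9.0 kcal/mol reaction energy in electronic energy between the minima at the two ends of the path at ωB97M-V/def2-TZVP//B3LYP-D3(BJ)/def2-SVP in the gas phase. I also find a 9.0 kcal/mol reaction energy in electronic energy between the separate, relaxed molecules of the two sides at ωB97M-V/def2-TZVP//B3LYP-D3(BJ)/def2-SVP in the gas phase.

The blind forecast of 3.0 kcal/mol for the reaction energy in electronic energy between the separate, relaxed molecules of the two sides at ωB97M-V/def2-TZVP//B3LYP-D3(BJ)/def2-SVP in the gas phase lies 6.0 kcal/mol under the calculated value.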